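`Cl[C:7]#[N+:1][N-:5]c1ccccc1.FC(F)(F)[C:2]#[N:6]>>FC(F)(F)[c:2]1[n:5](-c2ccccc2)[n:1][c:7](Cl)[n:6]1`

`c1ccc([N-:5][N+:1]#[CH:7])cc1.FC(F)(F)[C:2]#[N:6]>>FC(F)(F)[c:2]1[n:5](-c2ccccc2)[n:1][cH:7][n:6]1`

Taken from left to right as drawn, the one reaction is a 1,3-dipolar cycloaddition of a nitrile imine to a cyano group and so is the other.

The one group that is changed stands on C7: the chloro member has a chlorine atom there, the hydrogen member a hydrogen atom. The left-hand side of each reaction holds two molecules. One is built on the chain C7, N1, N5, with a triple bond C7-N1 and a single bond N1-N5; N1 bears a positive formal charge, N5 a negative formal charge and a phenyl group. In the other, a trifluoromethyl group stands on C2, and C2 is joined to N6 by a triple bond. The right-hand side of each reaction holds one neutral molecule with a five-membered ring, which runs C2, N5, N1, C7, N6 and back to C2. The phenyl group stands on N5 and the trifluoromethyl group on C2. Two bonds are new on the right-hand side, in both members: C7-N6 and N5-C2. The formal charges on N1 and N5 are gone, and so are the triple bonds C7-N1 and N6-C2; each of these two atom pairs remains bonded, as neighbours in the ring. The changed group sits directly on an atom whose bonds change: on the left-hand side on C7, the end of the chain, and on the right-hand side on C7, the ring carbon between N1 and N6.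

Neither the level nor the medium changes: each number is a reaction energy at B3LYP-D3(BJ)/def2-SVP in the gas phase; the structures of reactants and products were optimised once, at B3LYP-D3(BJ)/def2-SVP, and their harmonic frequencies come from that level too; either member's reaction energy is a difference between the separate, relaxed molecules of the two sides: right-hand side less left-hand side; two reaction energies within 1.0 kcal/mol of each other are too close to call; otherwise the more negative one is named as the lower; the conditions behind a free energy are an ideal gas at 1 atm for each molecule, and 298.15 K; both reactions join two molecules into one; the entropy lost with the free motion of two molecules enters only the free energy, with a plus sign.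

Taken in electronic energy, the reaction energy is -90.3 kcal/mol in the chloro member's case and -86.7 kcal/mol in the hydrogen member's; the difference comes to 3.6 kcal/mol, and the lower value belongs to the chloro member.

For the reaction energy in free energy the calculation returns -71.7 kcal/mol for the chloro member and -67.7 kcal/mol for the hydrogen member; the chloro member's reaction energy is the lower of the two, by 4.0 kcal/mol.

The difference, the hydrogen member's reaction energy less the chloro member's, is what a formal exchange would cost or give: the hydrogen member's reaction forwards together with the chloro member's backwards.

The chloro member's reaction energy shifts by +18.6 kcal/mol between electronic energy and free energy; the hydrogen member's shifts by +19.0 kcal/mol; the difference was +3.6 kcal/mol and becomes +4.0 kcal/mol: a change of 0.4 kcal/mol.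

In this class, where 30 pairs of 34 reactions are counted, a pair's difference changes by a median of 0.4 kcal/mol, against 19.2 kcal/mol for a reaction energy alone, both as sizes; in eight pairs out of ten the change is 1.1 kcal/mol or less; ranking is possible in electronic energy for 20 pairs: in free energy the ranking comes out the same in 19, opposite in none, too close to call in 1; this pair is part of that count.

On a further pair from this class, the difference in free energy can be put equal to the one in electronic energy, a rule that is off by 1.1 kcal/mol or less eight times out of ten; the ranking is kept in 19 of 20 ranked pairs; the 0.4 kcal/mol of a difference compares with 19.2 kcal/mol for a reaction energy on its own: at least double; what is measured is the change of the kind of energy, not the error of the harmonic treatment.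

The rule, applied to this pair, misses by 0.4 kcal/mol, within the 1.1 kcal/mol allowed; the chloro member stays the lower member, in electronic energy and in free energy.

How often such an estimate holds was counted on some computed cases of the class; for further cases it may hold less often.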